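The opening thought on seeing these structures goes to the carbons that must link up: `COC(=O)[c:6]1c(=O)o[cH:2][cH:9][cH:3]1.c1coc([CH:5]=[CH2:1])c1>>COC(=O)[C@:6]12C(=O)O[C@H:2]([CH:9]=[CH:3]1)[CH2:1][C@@H:5]2c1ccco1`. As drawn, from left to right, this step is a Diels-Alder reaction of a 2-pyrone with an alkene. Partner A is `COC(=O)[c:6]1[cH:3][cH:9][cH:2]oc1=O`, which bears C2, C3, C6 and C9, and partner B is `[CH2:1]=[CH:5]c1ccco1`, which bears C1 and C5.

The six-membered ring of partner A holds the ring oxygen, the lactone carbonyl carbon and four other carbons. C6 stands beside the carbonyl carbon and carries the ester group, while C2 is joined to the ring oxygen and carries one hydrogen. Partner B has a terminal methylene carbon, C1, and an inner vinyl carbon, C5, which carries the furan ring. As drawn, C6-C5 and C2-C1 are the two bonds that form, and C1 and C5 become a two-carbon bridge across the ring. C6-C3, C9-C2 and C5-C1 each drop to a single bond, and C3-C9 rises to a double bond. The lactone stays in place in the drawn product, the furan ring stays intact, and C6 ends up bonded to four carbons.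

The forecaster reasoned that the ester group would draw density out of the pyrone, but was mistaken in placing this above all at C6, since the ester makes C2 the electrophilic end of the diene. The furan oxygen was thought to push density through the vinyl group onto C1. Having mistaken C6 for the electrophilic end, the forecaster reasoned that the best electronic match would be C1 with C6, and that the drawn bond from C6 would instead reach the substituted carbon C5. C2-C1 should be short at the saddle point because it would join a terminal carbon to a ring carbon bearing one hydrogen. C6-C5 should stay long because it would join two substituted carbons. The forecaster reasoned that the pyrone would be reluctant to react because the ring would give up conjugation. It judged partner B to be only mildly activated. From these points the forecaster inferred a figure for the climb from the complex. The forecaster concluded that the forming bonds would sit midway and that the transition state would be central.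

The calculation locates a saddle point with a single imaginary frequency of 521i cm-1. The optimised structure has C2-C1 measuring 1.96 Å at the transition state, and the forecast of 2.12 Å for C2-C1 proved 0.16 Å too long. Between the two substituted carbons the geometry shows C6-C5 measuring 2.67 Å; the forecast of 2.55 Å for C6-C5 proved 0.12 Å too short, which counts as a hit. Then come C6-C5 measuring 1.60 Å at the product end of the path and C2-C1 measuring 1.54 Å.

For a second measure of the same bonds, the charges are IAO charges and the bond orders are of Wiberg's kind, in the IAO basis, at B3LYP-D3(BJ)/def2-SVP. The saddle point carries a C2-C1 bond order of 0.52 at the transition state and a C6-C5 bond order of 0.17. The bonds drawn double at the reacting carbons show a C6-C3 bond order of 1.36, a C9-C2 bond order of 1.27 and a C5-C1 bond order of 1.39. The ring bond between C3 and C9 shows a C3-C9 bond order of 1.49. The motion across the saddle point offers a further view: C2-C1 makes up 93% of the stretching of the two forming bonds in the imaginary mode, and C6-C5 makes up 7% of the stretching of the two forming bonds in the imaginary mode. How far have the two new bonds come? C2-C1 has covered 53% of the way to its product bond order at the transition state, and C6-C5 has covered 18% of the way to its product bond order. The two forming bonds have made 35% of their change in bond order on average. The blind forecast that the transition state would be central does not hold: the saddle point is early. Along the path the bonds change in one stage, and along the path C2-C1 changes before C6-C5.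

The electronic side of the encounter comes next. Partner A has the HOMO of partner A at -6.9 eV at B3LYP-D3(BJ)/def2-SVP and the LUMO of partner A at -2.5 eV at B3LYP-D3(BJ)/def2-SVP. Partner B has the HOMO of partner B at -5.8 eV at B3LYP-D3(BJ)/def2-SVP and the LUMO of partner B at -1.0 eV at B3LYP-D3(BJ)/def2-SVP. Among these frontier orbitals, the gap from the HOMO of partner B to the LUMO of partner A at B3LYP-D3(BJ)/def2-SVP, 3.4 eV, is smaller than the gap from the HOMO of partner A to the LUMO of partner B at B3LYP-D3(BJ)/def2-SVP, 5.9 eV. Turning to the charge on each molecule, partner A has taken up 0.16 e of charge at the transition state, and partner B has given up 0.16 e of charge at the transition state.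

The remaining question is the cost of the step. Energies are given in electronic energy at PBE0-D3(BJ)/def2-SVP//B3LYP-D3(BJ)/def2-SVP in the gas phase and a barrier is counted from the complex of the two partners, unless something else is named. Deforming each molecule has its price, and here the electronic distortion energy of partner A at B3LYP-D3(BJ)/def2-SVP in the gas phase, 21.6 kcal/mol, is larger than that of partner B, 11.0 kcal/mol. The contact between the deformed molecules pays part of that price back, and the 21.6 kcal/mol of electronic energy to distort partner A, the 11.0 kcal/mol of electronic energy to distort partner B and the electronic interaction energy of -23.9 kcal/mol between them add up to the barrier of 8.7 kcal/mol in electronic energy above the separated molecules at B3LYP-D3(BJ)/def2-SVP in the gas phase. A second starting point gives a barrier of 17.8 kcal/mol in electronic energy above the complex of the two partners at B3LYP-D3(BJ)/def2-SVP in the gas phase. One caution: in a basis of this size each partner borrows the other's basis functions once the two are close, which lowers the complex and the transition state by a few kcal/mol against the separated molecules (basis-set superposition). For acetonitrile, the barrier, counted from the separated molecules, falls by 1.5 kcal/mol on the way from the gas phase into the SMD (solvation model based on density) continuum model of acetonitrile, at B3LYP-D3(BJ)/def2-SVP, in electronic energy. For toluene, the barrier, counted from the separated molecules, moves by 0.2 kcal/mol on the way from the gas phase into the SMD (solvation model based on density) continuum model of toluene, at B3LYP-D3(BJ)/def2-SVP, in electronic energy: the two values count as about the same. Over the whole step the calculation arrives at a reaction energy that comes to -24.4 kcal/mol in electronic energy between the minima at the two ends of the path at PBE0-D3(BJ)/def2-SVP//B3LYP-D3(BJ)/def2-SVP in the gas phase. Last comes a barrier of 14.7 kcal/mol in electronic energy above the complex of the two partners at PBE0-D3(BJ)/def2-SVP//B3LYP-D3(BJ)/def2-SVP in the gas phase. The blind forecast of 19.0 kcal/mol for the barrier in electronic energy above the complex of the two partners at PBE0-D3(BJ)/def2-SVP//B3LYP-D3(BJ)/def2-SVP in the gas phase proved 4.3 kcal/mol too high.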